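Look at the drawn structures and start with what sits on the reacting atoms. Here is one partner, `c1ccc([C:1]#[N+:6][CH2-:3])cc1`. C1 carries the phenyl ring and is bonded to N6, and C3, on the other side of N6, is a bare methylene end with a formal negative charge. Here is the other partner, `CO[CH:9]=[CH2:5]`. C9 carries the methoxy group, and its double-bond partner C5 carries only hydrogens.

What can these two do? C1 and C3 each need a new carbon partner, and you can pair them in two ways. Take the pairing `c1ccc([C:1]#[N+:6][CH2-:3])cc1.CO[CH:9]=[CH2:5]>>CO[C@H:9]1[CH2:3][N:6]=[C:1](c2ccccc2)[CH2:5]1`: C1-C5 forms and C3-C9 forms. This path goes by the name substituted carbon at unsubstituted carbon, with the phenyl-bearing C1 meeting the bare C5. Now take `c1ccc([C:1]#[N+:6][CH2-:3])cc1.CO[CH:9]=[CH2:5]>>CO[C@H:9]1[C:1](c2ccccc2)=[N:6][CH2:3][CH2:5]1`: C1-C9 forms and C3-C5 forms. This one is the substituted carbon at substituted carbon path. On either path, C5-C9 drops to a single bond and C1-N6 drops from a triple to a double bond. The two products, `CO[C@H]1CN=C(c2ccccc2)C1` and `CO[C@@H]1CCN=C1c1ccccc1`, each hold a five-membered ring with one nitrogen.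

What would you guess with only these drawings in hand? The forecaster pictured C1 as the electrophilic end of the dipole and C3 as the nucleophilic end, which is probably a mistake, since in a nitrile ylide like this one the nitrile carbon, C1, is usually the nucleophilic end. The forecaster reasoned that the methoxy group would put the biggest filled lobe of the alkene on C5. It reasoned that C1 should pair with C5 and that C3 should then close onto C9. The methoxy oxygen could then stabilise positive charge at C9. In the forecaster's picture, the rival pairing would set the phenyl-bearing C1 against the methoxy-bearing C9 as an electronic mismatch. The forecaster expected that the substituted carbon at unsubstituted carbon path would have the lower barrier, and it guessed a size for the gap.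

The setting, unless another is named: electronic energy, ωB97M-V/def2-TZVP//B3LYP-D3(BJ)/def2-SVP, the gas phase, with a barrier measured from the separated molecules. The blind forecast that the substituted carbon at unsubstituted carbon path would have the lower barrier does not hold: the barrier in electronic energy above the separated molecules at ωB97M-V/def2-TZVP//B3LYP-D3(BJ)/def2-SVP in the gas phase on the substituted carbon at substituted carbon path, 9.5 kcal/mol, is lower than that on the substituted carbon at unsubstituted carbon path, 11.4 kcal/mol. As for the size of the gap, the blind forecast of 3.0 kcal/mol for the gap by which the substituted carbon at unsubstituted carbon path would lie below the other, both barriers taken in electronic energy above the separated molecules at ωB97M-V/def2-TZVP//B3LYP-D3(BJ)/def2-SVP in the gas phase, came out 4.9 kcal/mol too large.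

Where does that leave the fork? The substituted carbon at substituted carbon path is favoured over the substituted carbon at unsubstituted carbon path, of the paths computed. In the calculation, the barrier in electronic energy above the separated molecules at ωB97M-V/def2-TZVP//B3LYP-D3(BJ)/def2-SVP in the gas phase of the substituted carbon at unsubstituted carbon path lies 1.9 kcal/mol above that of the substituted carbon at substituted carbon path.

Now walk up to the two transition states. The charges are IAO charges and the bond orders are of Wiberg's kind, in the IAO basis, at B3LYP-D3(BJ)/def2-SVP. Where on the path do they stand? The transition state is early in both paths. And the two new bonds on each path? At the transition state of the substituted carbon at unsubstituted carbon path, C3-C9 and C1-C5 are about equally far along. C1-C9 and C3-C5 are about equally far along at the transition state of the substituted carbon at substituted carbon path. Set the two paths side by side: the two paths are about the same in the mean share of their change in bond order that the two forming bonds have made, the charge on C1 and the synchronicity, all at the transition state.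

What differs, then? Read the charges atom by atom. The substituted carbon at unsubstituted carbon path has -0.37 e on C5 at the transition state of the substituted carbon at unsubstituted carbon path, 0.03 e on C9 and -0.26 e on C3. The other path has -0.40 e on C5 at the transition state of the substituted carbon at substituted carbon path, 0.05 e on C9 and -0.24 e on C3.

And the two products? The reaction energy in electronic energy between the separate, relaxed molecules of the two sides at ωB97M-V/def2-TZVP//B3LYP-D3(BJ)/def2-SVP in the gas phase on the substituted carbon at unsubstituted carbon path, -74.6 kcal/mol, is lower than that on the substituted carbon at substituted carbon path, -73.2 kcal/mol. Finish with a second pair of barriers: the barrier in electronic energy above the separated molecules at B3LYP-D3(BJ)/def2-SVP in the gas phase on the substituted carbon at substituted carbon path, 5.7 kcal/mol, is lower than that on the substituted carbon at unsubstituted carbon path, 8.1 kcal/mol.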